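`CCOC[CH:5]=[O+:6][BH-:7](C)C`

The bonds in question are H7-C5 and B7-H7, in the step `CCOC[CH:5]=[O+:6][BH-:7](C)C>>CCOC[CH2:5][O:6][B:7](C)C`. The reactant is the Lewis adduct of ethoxyacetaldehyde and dimethylborane: the aldehyde oxygen O6 is bound to boron B7, with a formal positive charge on O6 and a formal negative charge on B7. B7 carries two methyl groups and the hydrogen H7. The formyl carbon C5 is double-bonded to O6 and bears its own hydrogen and a methylene group, and that methylene group carries the ethoxy group through the ether oxygen. H7 passes from B7 to C5 within the adduct: B7-H7 breaks, H7-C5 forms, and C5-O6 drops to a single bond. The product is a neutral borinic ester, in which C5 is a methylene carbon bearing the former H7, and B7, bound to O6 and its two methyl groups, carries no formal charge. The numbers of 44 reactions of our own computing, each, as drawn, a hydride shift from boron to carbon in the Lewis adduct of a borane and a carbonyl compound, stand together on a card (a summary in numbers, counted over reactions of one class) of this reaction's class; all of them start from the adduct of an aldehyde whose formyl group stands on a CH2 group, and borane or dimethylborane, and have their barrier counted from that adduct, not from the free reactants. Electronic energies throughout, at ωB97M-V/def2-TZVP//B3LYP-D3(BJ)/def2-SVP in the gas phase; barriers are measured from the minimum at the reactant end of the path. Eight of ten barriers of the card lie between 9.7 kcal/mol and 14.0 kcal/mol; the median is 12.6 kcal/mol. On its own members, one left out at a time, the card's estimate errs by 1.6 kcal/mol on the mean and stays within two kcal/mol for 73% of them. Without this reaction in the count the card's median, its estimate, is 12.6 kcal/mol. The calculation on this reaction itself puts the barrier at 10.7 kcal/mol. Among the card's barriers this one lies inside the span that holds eight of ten. The estimate is 1.9 kcal/mol too high; this miss is about as large as the card's mean error, 1.6 kcal/mol. At the saddle point, eight of ten of the card's reactions show H7-C5 at 1.92 Å to 2.12 Å; estimate 2.05 Å, calculation 1.94 Å; eight of ten of the card's reactions show B7-H7 at 1.24 Å to 1.26 Å; estimate 1.25 Å, calculation 1.26 Å.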